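Before trusting any barrier, look at what is drawn. In `[CH:4]#[N+:2][CH2-:7]` the reacting ends are C4, a carbon with one hydrogen triply bonded to the positively charged N2, and C7, a methylene carbon that carries the negative formal charge. In `C[C:1]#[C:3]C(F)(F)F` the triple bond C3-C1 has a methyl group on C1 and a trifluoromethyl group on C3. The product `C[C:1]1=[C:3](C(F)(F)F)[CH:4]=[N:2][CH2:7]1` is a five-membered ring. To reach it, C4-C3 forms and C7-C1 forms, so the carbon with the trifluoromethyl group ends up next to C4 and the carbon with the methyl group next to C7. C3-C1 drops to a double bond, and so does C4-N2.

What has to be fixed before a height can be quoted? A convention: unless something else is named, an energy here is an electronic energy at B3LYP-D3(BJ)/def2-SVP in the gas phase, and a barrier is counted from the complex of the two partners. The saddle point and the minima on both sides of it were optimised at B3LYP-D3(BJ)/def2-SVP, and every other level named below is a single point on those geometries.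

How high is the step at the geometry's own level, and what lies at the other end of the path? The computed answer is a barrier of 9.8 kcal/mol in electronic energy above the complex of the two partners at B3LYP-D3(BJ)/def2-SVP in the gas phase. Between the end points the calculation finds a -88.8 kcal/mol reaction energy in electronic energy between the minima at the two ends of the path at B3LYP-D3(BJ)/def2-SVP in the gas phase.

How much of that number belongs to the level? Take the levels by name, beginning with the one that keeps the basis set and leaves out the dispersion term. There the single points yield a barrier of 12.2 kcal/mol in electronic energy above the complex of the two partners at B3LYP/def2-SVP//B3LYP-D3(BJ)/def2-SVP in the gas phase. As for the difference, set against B3LYP-D3(BJ)/def2-SVP, B3LYP/def2-SVP//B3LYP-D3(BJ)/def2-SVP raises the barrier, counted from the complex of the two partners, by 2.4 kcal/mol, both in electronic energy in the gas phase. The reaction energy comes out as a -85.7 kcal/mol reaction energy in electronic energy between the minima at the two ends of the path at B3LYP/def2-SVP//B3LYP-D3(BJ)/def2-SVP in the gas phase.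

Next, what does the other basis set give with the dispersion term in place? The result is a barrier of 9.3 kcal/mol in electronic energy above the complex of the two partners at B3LYP-D3(BJ)/6-31G(d)//B3LYP-D3(BJ)/def2-SVP in the gas phase. Here, set against B3LYP-D3(BJ)/def2-SVP, B3LYP-D3(BJ)/6-31G(d)//B3LYP-D3(BJ)/def2-SVP moves the barrier, counted from the complex of the two partners, by 0.5 kcal/mol, which counts as about the same, both in electronic energy in the gas phase.

And what of the two levels with the second functional? On the same structures one obtains a barrier of 9.0 kcal/mol in electronic energy above the complex of the two partners at M06-2X/6-31G(d)//B3LYP-D3(BJ)/def2-SVP in the gas phase. For this level, set against B3LYP-D3(BJ)/def2-SVP, M06-2X/6-31G(d)//B3LYP-D3(BJ)/def2-SVP moves the barrier, counted from the complex of the two partners, by 0.8 kcal/mol, which counts as about the same, both in electronic energy in the gas phase. The last level in the series gives a barrier of 9.6 kcal/mol in electronic energy above the complex of the two partners at M06-2X/def2-TZVP//B3LYP-D3(BJ)/def2-SVP in the gas phase. In this case, set against B3LYP-D3(BJ)/def2-SVP, M06-2X/def2-TZVP//B3LYP-D3(BJ)/def2-SVP moves the barrier, counted from the complex of the two partners, by 0.2 kcal/mol, which counts as about the same, both in electronic energy in the gas phase.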